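Which groups sit on or next to the reacting atoms of `COC(=O)c1ccc([C:3]2=[CH:6][CH2:4][S:2][CH:7]=[CH:1]2)cc1>>COC(=O)c1ccc(/[C:3]([CH:6]=[CH2:4])=[CH:1]/[CH:7]=[S:2])cc1`? C3 carries a benzene ring, and that ring bears a methyl ester group in the para position. C6, C1 and C7 each carry one hydrogen, and C4 carries two. S2 carries no substituent and has C4 and C7 as its two neighbours.

As drawn, from left to right, this step is a six-electron ring opening of a 2H-thiopyran, in which the bond from sulfur to the saturated ring carbon breaks, to an open-chain thiocarbonyl compound with a cis middle double bond.

How is the ring of the reactant linked? Six atoms make it up: starting from C3, the path runs through C6, C4, S2, C7 and C1 and returns to C3. The ring holds two carbon-carbon double bonds, C6-C3 and C1-C7, and C3-C1 is the single bond between them. S2 and C4 stand between the far ends of this unit.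

Which bonds change between the labelled atoms? S2-C4 breaks, and this opens the ring. C6-C3 drops to a single bond, and C1-C7 drops to a single bond. S2-C7 rises to a double bond, C4-C6 rises to a double bond, and C3-C1 rises to a double bond.

What is new in the product? S2 is now a terminal thiocarbonyl sulfur on C7. C4 is now a methylene end, part of a vinyl group on C3. C3 bears that vinyl group, the benzene ring and its new double bond to C1.

Barriers from the reactant at its lowest located minimum, in electronic energy, in the gas phase, on geometries optimised at B3LYP-D3(BJ)/def2-SVP. From B3LYP-D3(BJ)/def2-SVP to ωB97M-V/def2-TZVP this step's barrier goes from 23.0 kcal/mol to 31.0 kcal/mol: by +8.0 kcal/mol. Its class, 290 steps computed alike, has a median of +8.0 kcal/mol for that change, with eight of ten from +7.2 kcal/mol to +8.5 kcal/mol: this step lies inside that span. For a next step of this class computed alike: add the class's median to the barrier at B3LYP-D3(BJ)/def2-SVP and allow for 0.8 kcal/mol: in eight of ten or more of these steps the sum lay that near the barrier at ωB97M-V/def2-TZVP. Left as they are, this step's two barriers are 8.0 kcal/mol apart; the median puts the sum at 31.0 kcal/mol, a distance of 0.0 kcal/mol: within the allowance. This step is one of the 290 steps counted.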